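`C[C:9]1=[C:1](C)[CH2:2][N:7]=[N:6][CH2:4]1>>C[C:9]([C:1](C)=[CH2:2])=[CH2:4].[N:7]#[N:6]`

`C[C:9]1=[C:1](F)[CH2:2][N:7]=[N:6][CH2:4]1>>C[C:9]([C:1](F)=[CH2:2])=[CH2:4].[N:7]#[N:6]`

Read from left to right, both reactions drawn here are of one class: each is a retro-Diels-Alder loss of dinitrogen from a 3,6-dihydropyridazine to a diene.

One change separates the structures: the methyl member carries a methyl group on C1, the fluoro member a fluorine atom there. Everything else is drawn alike. Each reactant is a six-membered ring holding two adjacent nitrogens joined by a double bond. Going round the ring: C1, C2, N7, N6, C4, C9, back to C1. C1-C9 is the ring's carbon-carbon double bond, and C9 bears a methyl group in both members. In both reactions C2-N7 and C4-N6 break, and no new bond forms between separate atoms. C2-C1 and C9-C4 each rise to a double bond, C1-C9 drops to a single bond, and N6-N7 becomes a triple bond. The changed group sits on C1, an end of neither breaking bond: C1 is next to C2, the carbon of C2-N7. The products are dinitrogen, from N6 and N7, and an open-chain diene with methylene ends C2 and C4, keeping the group on C1 and the methyl group on C9.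

Electronic energy and the gas phase apply to every barrier here; two barriers that lie 1.0 kcal/mol or less apart count as too close to call; the geometries come from B3LYP-D3(BJ)/def2-SVP for both levels; the two barriers have the same kind of zero: the reactant at its lowest located minimum.

The barriers at M06-2X/def2-TZVP are 13.9 kcal/mol for the methyl member and 12.8 kcal/mol for the fluoro member; between the two lies a gap of 1.1 kcal/mol, the fluoro member being the lower.

At ωB97M-V/def2-TZVP one finds a barrier of 15.0 kcal/mol for the methyl member and of 13.7 kcal/mol for the fluoro member; the fluoro member's is the lower by 1.3 kcal/mol.

The change from M06-2X/def2-TZVP to ωB97M-V/def2-TZVP moves the methyl member's barrier by +1.1 kcal/mol and the fluoro member's by +0.9 kcal/mol: the gap (the fluoro member's barrier less the methyl member's) goes from -1.1 kcal/mol to -1.3 kcal/mol and so moves by 0.2 kcal/mol.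

Taking the counted pairs of the class together, 315 pairs of 253 reactions, a barrier's move has a median size of 1.1 kcal/mol, a gap's move one of 0.2 kcal/mol, and eight of ten gaps move by no more than 0.3 kcal/mol; where the gap is called at M06-2X/def2-TZVP, in 146 pairs, the order holds at ωB97M-V/def2-TZVP in 133, turns in none and is too close to call in 13; this pair is among those counted.

With a further pair of the class in view, what the gap is at M06-2X/def2-TZVP serves as the estimate at ωB97M-V/def2-TZVP, and eight of ten stay within 0.3 kcal/mol of that; the barriers themselves move at least twice as far: 1.1 kcal/mol in the median against 0.2 kcal/mol; none of these numbers says how accurate either level is.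

With 0.2 kcal/mol, the move of this pair's gap lies within the allowance of 0.3 kcal/mol; and the order stands: the lower barrier is the fluoro member's at M06-2X/def2-TZVP and at ωB97M-V/def2-TZVP.

How often such an estimate holds was counted on some computed cases of the class; for further cases it may hold less often.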